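`C[C:3](=[C:6]=[NH:9])[C:7](C)(O)[CH:2]=O`

Start with what sits where. C7 carries a methyl group, a hydroxyl group and the formyl carbon C2, and it is joined to C3. C3 carries the second methyl group and is the end carbon of a ketenimine: it is double-bonded to the central carbon C6, and C6 is double-bonded to N9, which bears one hydrogen. C6 has no other substituent. The reaction as drawn is `C[C:3](=[C:6]=[NH:9])[C:7](C)(O)[CH:2]=O>>[H]/[N:9]=[C:6]([CH:2]=O)/[C:3](C)=[C:7](/C)O`.

Reading the two sides against each other, the formyl group moves from C7 to C6. C7-C2 breaks and the new bond C6-C2 forms. C7-C3 rises to a double bond and C6-C3 drops to a single bond. C6-N9 is drawn double on both sides. The hydroxyl group ends up on a double-bonded carbon.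

The forecaster pictured C2 bridging C7 and C6 in one four-centred arrangement. It expected a single stage with no intermediate. The forecaster reasoned that the hydroxyl lone pair would push electrons toward C7 as C7-C2 lengthened. The forecaster thought that C2 would have little reason to bond to the electrophilic C6 until that electron flow had started. It expected C7-C2 to loosen first and C6-C2 to close later. The forecaster argued that a conjugated product lying below the reactant would pull the transition state toward the middle, and that the tight geometry would keep it from being early. It reasoned that this tight geometry would fix the cost of the migration even with the hydroxyl group assisting.

Now the path. Unless something else is named, an energy here is an electronic energy at B3LYP-D3(BJ)/def2-SVP in the gas phase, and a barrier is counted from the minimum at the reactant end of the path. Charges are IAO charges and bond orders are Wiberg bond orders in the IAO basis.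

Start with C6-C2 and C7-C2 on the climb: 26% into the stretch of the path in which the bonds change, the electronic energy at B3LYP-D3(BJ)/def2-SVP in the gas phase stands at 49.6 kcal/mol above the minimum at the reactant end of the path; C6-C2 is 2.01 Å long (bond order 0.32), C7-C2 is 1.83 Å long (0.58).

Where does the transition state lie? The transition state comes at 32% of the stretch of the path in which the bonds change. The blind forecast that the transition state would be central holds: judged by how far the bond changes have come, the transition state is central.

The calculation gives the step a barrier of 53.1 kcal/mol in electronic energy above the minimum at the reactant end of the path at B3LYP-D3(BJ)/def2-SVP in the gas phase. Beside it stands a barrier of 55.5 kcal/mol in electronic energy above the minimum at the reactant end of the path at ωB97M-V/def2-TZVP//B3LYP-D3(BJ)/def2-SVP in the gas phase. On the height of the climb, the blind forecast of 30.0 kcal/mol for the barrier in electronic energy above the minimum at the reactant end of the path at B3LYP-D3(BJ)/def2-SVP in the gas phase was 23.1 kcal/mol too low.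

Do C7-C2 and C6-C2 change together or one after the other? The blind forecast that C7-C2 would change before C6-C2 along the path does not hold: along the path C7-C2 and C6-C2 change together. C7-C2 reaches half of its change at 31% of the stretch of the path in which the bonds change; C6-C2 reaches half of its change at 34% of that stretch. For the number of stages, the blind forecast that the path would run in one stage holds: the path has a single stage.

Then C6-C2 and C7-C2 on the way down: 51% into the stretch of the path in which the bonds change, the electronic energy at B3LYP-D3(BJ)/def2-SVP in the gas phase stands at 34.3 kcal/mol above the minimum at the reactant end of the path; C6-C2 is 1.71 Å long (bond order 0.77), C7-C2 is 2.23 Å long (0.15).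

The point at 51% of that stretch is not the path's end: its energy stands 59.3 kcal/mol above the minimum at the product end of the path. The step has a -25.0 kcal/mol reaction energy in electronic energy between the minima at the two ends of the path at B3LYP-D3(BJ)/def2-SVP in the gas phase. On the same geometries the more reliable ωB97M-V/def2-TZVP gives this step a reaction energy of -18.0 kcal/mol.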